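`C[c:2]1[cH:4][cH:9]c(=O)o[cH:6]1.CO[C:5]#[C:1]C`

The one position that varies in this series is the group on C5 of the alkyne partner, and four groups are tried there: methoxy, methylthio, bromo and trifluoromethyl. The other partner is the same in all four members: `Cc1ccc(=O)oc1`, a six-membered ring that holds one ring oxygen, one carbonyl group and one methyl substituent. The alkyne is `CC#COC` in the methoxy member, `CC#CSC` in the methylthio member, `CC#CBr` in the bromo member and `CC#CC(F)(F)F` in the trifluoromethyl member. With labels on the reacting atoms, the methoxy member reads `C[c:2]1[cH:4][cH:9]c(=O)o[cH:6]1.CO[C:5]#[C:1]C>>CO[C:5]1=[C:1](C)[C@H:6]2OC(=O)[C@@H:9]1[CH:4]=[C:2]2C`.

In each member two bonds form, C9-C5 and C6-C1. C9 is the ring carbon bonded to the carbonyl carbon, C6 is the ring carbon bonded to the ring oxygen, and C5 and C1 are the two ends of the triple bond. No bond is drawn as broken, and every atom of both partners stays in the product. C9 and C6 become bridgeheads, joined through the carbonyl carbon and the ring oxygen, through C4 and C2, and through C5 and C1. Within the old ring, C9-C4 and C2-C6 each drop to a single bond, and C4-C2 rises to a double bond. The triple bond C5-C1 is drawn as a double bond in the product. Both partners are neutral as drawn.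

The alkyne has two different ends, and all four members are drawn with the same orientation. The end bearing the varied group bonds to C9, on the carbonyl side of the ring. The end bearing a methyl group, C1, bonds to C6, on the ring-oxygen side. The varied group therefore sits directly on a reacting atom, and it stays on C5 in the product, where C5 is an alkene carbon bonded to C9. C2, which bears the ring methyl group, is bonded to C6, so in the product C6 stands between two methyl-bearing carbons. None of this changes from member to member.

What changes is the atom bonded to C5, and on that basis the members fall into three groups as drawn. In the methoxy and methylthio members it is an atom that carries a methyl group, oxygen in one and sulfur in the other. In the bromo member it is a single bromine atom with nothing further attached. In the trifluoromethyl member it is a carbon bearing three fluorines.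

How high is the barrier in each member, and which other quantity changes along with it? The level is ωB97M-V/def2-TZVP//B3LYP-D3(BJ)/def2-SVP in the gas phase and the energies are given in electronic energy, unless something else is named; a barrier is counted from the complex of the two partners. In the calculation, in rising order of the barrier in electronic energy above the complex of the two partners at ωB97M-V/def2-TZVP//B3LYP-D3(BJ)/def2-SVP in the gas phase: the methoxy member, 29.7 kcal/mol, and the trifluoromethyl member, 29.7 kcal/mol, about the same; the methylthio member, 30.8 kcal/mol, and the bromo member, 31.1 kcal/mol, about the same. The series spans a range of 1.4 kcal/mol between the lowest and the highest value of the barrier in electronic energy above the complex of the two partners at ωB97M-V/def2-TZVP//B3LYP-D3(BJ)/def2-SVP in the gas phase in the series. Beside it stands a range of 0.6 kcal/mol between the lowest and the highest value of the barrier in electronic energy above the complex of the two partners at B3LYP-D3(BJ)/def2-SVP in the gas phase in the series.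

The first quantity to set beside the barrier is the reaction energy. As computed, in rising order of the reaction energy in electronic energy between the minima at the two ends of the path at ωB97M-V/def2-TZVP//B3LYP-D3(BJ)/def2-SVP in the gas phase: the methoxy member, -40.8 kcal/mol; the bromo member, -39.3 kcal/mol; the trifluoromethyl member, -35.5 kcal/mol; the methylthio member, -34.4 kcal/mol. Does the reaction energy go along with the barrier here?

Among the four members, in three of the four pairs that differ in both, the lower barrier in electronic energy above the complex of the two partners at ωB97M-V/def2-TZVP//B3LYP-D3(BJ)/def2-SVP in the gas phase goes with the lower reaction energy between the minima at the two ends of the path, in the other one with the higher.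

The transition state itself comes next. Bond orders are Wiberg bond orders in the IAO basis and charges are IAO charges, at B3LYP-D3(BJ)/def2-SVP. C5 bears the group that varies. From the optimised transition states, in rising order of the charge on C5 at the transition state: the methylthio member, -0.21 e, and the bromo member, -0.20 e, about the same; the trifluoromethyl member, -0.13 e; the methoxy member, 0.13 e. Does the charge on C5 go along with the barrier?

Among the four members, in every pair that differs in both, the lower barrier in electronic energy above the complex of the two partners at ωB97M-V/def2-TZVP//B3LYP-D3(BJ)/def2-SVP in the gas phase goes with the more positive charge on C5 at the transition state.

The other end of the triple bond is C1. At that atom, in rising order of the charge on C1 at the transition state: the methoxy member, -0.14 e; the bromo member, -0.05 e, and the methylthio member, -0.04 e, about the same; the trifluoromethyl member, 0.01 e. Does the charge on C1 go along with the barrier?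

Among the four members, in two of the four pairs that differ in both, the lower barrier in electronic energy above the complex of the two partners at ωB97M-V/def2-TZVP//B3LYP-D3(BJ)/def2-SVP in the gas phase goes with the more negative charge on C1 at the transition state, in the other two with the more positive: the two do not go one way together.

The ring carbons that meet these two atoms are C9 and C6. The methoxy member has a charge of -0.18 e on C9 at the transition state of the methoxy member and a charge of 0.10 e on C6. The trifluoromethyl member has a charge of -0.18 e on C9 at the transition state of the trifluoromethyl member and a charge of 0.09 e on C6.

How far have the new bonds come at this point of the path, and how evenly? Across the series, the transition state is early in all four members. The two forming bonds have made 31% of their change in bond order on average at the transition state of the methoxy member, and the two forming bonds have made 33% of their change in bond order on average at the transition state of the methylthio member. The two forming bonds have made 31% of their change in bond order on average at the transition state of the bromo member, and the two forming bonds have made 32% of their change in bond order on average at the transition state of the trifluoromethyl member. The length of C6-C1 can be read off the optimised structures: in rising order of the length of C6-C1 at the transition state: the methylthio member, 2.11 Å; the bromo member, 2.24 Å, and the methoxy member, 2.24 Å, and the trifluoromethyl member, 2.25 Å, about the same. How evenly the two bonds change is the last quantity here, and as computed, in rising order of the synchronicity at the transition state: the methylthio member, 0.77; the bromo member, 0.96, and the methoxy member, 0.96, and the trifluoromethyl member, 0.99, about the same. Two members can be stated bond by bond: at the transition state of the methoxy member, C6-C1 and C9-C5 are about equally far along. Likewise, C6-C1 and C9-C5 are about equally far along at the transition state of the trifluoromethyl member.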